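`CC(C)(c1cccc(C(F)(F)F)c1)[CH:7]=[O+:1][BH3-:9]`

Notes for later. The two bonds to settle here are H9-C7 and B9-H9, both read off `CC(C)(c1cccc(C(F)(F)F)c1)[CH:7]=[O+:1][BH3-:9]>>CC(C)(c1cccc(C(F)(F)F)c1)[CH2:7][O:1][BH2:9]`. As drawn, from left to right, this step is a hydride shift from boron to carbon in the Lewis adduct of a borane and a carbonyl compound.

On the left stands one molecule, an aldehyde with a borane attached at its oxygen. C7 is the carbonyl carbon: it has a double bond to O1, one hydrogen of its own, and a bond to a carbon that bears two methyl groups and a benzene ring. That ring has a trifluoromethyl group meta to the point of attachment. O1 carries a formal plus charge, and its two neighbours are C7 and B9. B9 carries a formal minus charge and three hydrogens, H9 among them, and the two charges leave the molecule neutral overall.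

On the right stands one molecule as well, an alkoxyborane. H9-C7 is the new bond. C7 now holds two hydrogens and is a methylene group between O1 and the carbon with the two methyl groups. B9-H9 is lost, and the neighbours of B9 are now O1 and two hydrogens. C7-O1 drops to a single bond. O1 has two single bonds, one to C7 and one to B9, and the formal charges on O1 and B9 are gone.

The energies are electronic, in the gas phase; only the level of the energy changes: the geometries are those of B3LYP-D3(BJ)/def2-SVP; reaction energies are differences between the reactant and the product, each at its lowest located minimum. This step's reaction energy reads -38.1 kcal/mol at B3LYP-D3(BJ)/def2-SVP and -36.6 kcal/mol at B3LYP-D3(BJ)/def2-TZVP; the shift is +1.5 kcal/mol. For this class (253 counted steps), the shift has a median of +1.1 kcal/mol, eight of ten from +0.3 kcal/mol to +1.5 kcal/mol; this step, one of those counted, lies at the upper end of that span. As to a further step of the class, the reaction energy at B3LYP-D3(BJ)/def2-TZVP is estimated as the one at B3LYP-D3(BJ)/def2-SVP plus 1.1 kcal/mol, allowing 0.8 kcal/mol (how far the span above reaches from its median); the margin tells how well the one level can stand in for the other in this class, not how accurate either is. For this step the rule yields -38.1 kcal/mol plus 1.1 kcal/mol, that is -37.0 kcal/mol; the calculation at B3LYP-D3(BJ)/def2-TZVP has -36.6 kcal/mol, 0.4 kcal/mol away, inside the margin.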